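What changes in this ring closure when the methyl group on the aldehyde carbon is replaced by a trifluoromethyl group?

Let us start with the drawings, patiently, atom by atom. The diene `[CH2:4]=[C:3](C)[C:7](=[CH2:8])F` is the same in both reactions: it carries a methyl group on C3 and a fluorine on C7, and its two ends are C4 and C8. Its partner is `C[CH:5]=[O:6]` in the methyl member and `[O:6]=[CH:5]C(F)(F)F` in the trifluoromethyl member. C5 is the carbonyl carbon and O6 is its oxygen. Two bonds form, C8-C5 and C4-O6. C5-O6 drops to a single bond, as do C3-C4 and C8-C7, while C7-C3 rises to a double bond. The reacting atoms make a ring of six atoms, endo in both members. The changed group sits directly on C5, an atom that gains a bond.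

What might one predict from this alone? The forecaster reasoned that the diene would donate into the empty orbital of the carbonyl. The forecaster judged that the decisive question would be how electron-poor C5 was. The forecaster expected the methyl group to raise the energy of that orbital and to weaken the interaction with the diene. The forecaster expected the trifluoromethyl group to pull that orbital down sharply and to make C5 much more electrophilic. The forecaster expected the trifluoromethyl member to have the lower barrier, and it guessed a figure for the gap.

Now for the energies: unless something else is named, an energy here is an electronic energy at ωB97M-V/def2-TZVP on geometries from B3LYP-D3(BJ)/def2-SVP in the gas phase, and a barrier is counted from the separated molecules. The blind forecast that the trifluoromethyl member would have the lower barrier holds: the barrier in electronic energy above the separated molecules at ωB97M-V/def2-TZVP//B3LYP-D3(BJ)/def2-SVP in the gas phase for the methyl member, 26.0 kcal/mol, is higher than that for the trifluoromethyl member, 15.7 kcal/mol. Between the two members, the barrier in electronic energy above the separated molecules at ωB97M-V/def2-TZVP//B3LYP-D3(BJ)/def2-SVP in the gas phase of the trifluoromethyl member lies 10.3 kcal/mol below that of the methyl member. The blind forecast of 6.0 kcal/mol for the gap by which the trifluoromethyl member would lie below the other, both barriers taken in electronic energy above the separated molecules at ωB97M-V/def2-TZVP//B3LYP-D3(BJ)/def2-SVP in the gas phase, came out 4.3 kcal/mol too small.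

Let us now open up each transition state. The charges are IAO charges and the bond orders are of Wiberg's kind, in the IAO basis, at B3LYP-D3(BJ)/def2-SVP. Start with C8-C5, the bond that forms at the atom carrying the change. The two members are about the same in the share of its change in bond order that C8-C5 has made, the charge on C8, the charge on C4 and the charge on O6, all at the transition state. Now turn to the other new bond, C4-O6, at the oxygen end. The share of its change in bond order that C4-O6 has made at the transition state of the methyl member, 35%, is larger than that at the transition state of the trifluoromethyl member, 26%. Inside a single member, the two new bonds can be set side by side: at the transition state of the trifluoromethyl member, C4-O6 is less advanced than C8-C5. Back at C5, look at the charge: the charge on C5 at the transition state of the trifluoromethyl member, 0.12 e, is more negative than that at the transition state of the methyl member, 0.18 e.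

Where does each step end? The methyl member closes to `CC1=C(F)C[C@H](C)OC1` and the trifluoromethyl member to `CC1=C(F)C[C@H](C(F)(F)F)OC1`, each a ring of six atoms. The reaction energy in electronic energy between the separate, relaxed molecules of the two sides at ωB97M-V/def2-TZVP//B3LYP-D3(BJ)/def2-SVP in the gas phase for the trifluoromethyl member, -36.0 kcal/mol, is lower than that for the methyl member, -27.7 kcal/mol.

One final look goes to the method behind the geometries: the barrier in electronic energy above the separated molecules at B3LYP-D3(BJ)/def2-SVP in the gas phase for the trifluoromethyl member, 9.2 kcal/mol, is lower than that for the methyl member, 20.3 kcal/mol.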